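For the step `C[N:3]([SiH3:4])[C:6](c1ccoc1)=[O:9]>>C/[N:3]=[C:6](\c1ccoc1)[O:9][SiH3:4]`, how far along its path does the saddle point lie, and does this step go with its class?

Start with the bonds that have to be made and broken. Si4-O9 has to form, and Si4-N3 has to break. Both of these bonds run to the same silicon atom, Si4.

The step drawn here, read from left to right, is a 1,3-shift of a silyl group from nitrogen to oxygen.

Now read the left side of the drawing, atom by atom. N3 has three neighbours there: a methyl group, the silyl group with Si4 at its centre, and the carbonyl carbon C6. C6 also has three neighbours: N3, O9 through a double bond, and a carbon of a furan ring. O9 has C6 as its one neighbour. Si4 carries three hydrogens besides N3.

Turn to the right side. The same atoms are all there, so the two structures are isomers, and neither side has a formal charge. Si4 still carries its three hydrogens, but its fourth partner is now O9. O9 therefore has two neighbours, C6 and Si4, and it is joined to each by a single bond. N3 has two neighbours, the methyl group and C6. As drawn, N3-C6 rises to a double bond and C6-O9 drops to a single bond. C6 keeps N3, O9 and the ring carbon as its neighbours on both sides.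

What else sits at the reacting atoms? The methyl group stays on N3 from one side to the other, and the furan ring stays on C6. The furan ring has five ring atoms, four carbons and one oxygen. It is attached through a carbon that has no bond to the ring oxygen. That ring oxygen is a separate atom from O9, and no hydrogen changes its atom anywhere in the drawing. N3, C6 and O9 make a chain, with Si4 on the N3 end of it on the left and on the O9 end of it on the right.

How far a bond has come means the share that it has made of its change in Wiberg bond order between the path's two ends; energies are electronic, at B3LYP-D3(BJ)/def2-SVP, in the gas phase, counted from the minimum at the reactant end of the path. This step's barrier is 11.6 kcal/mol and its reaction energy +4.4 kcal/mol. The saddle point has Si4-O9 at 1.92 Å (bond order 0.47) and Si4-N3 at 2.02 Å (bond order 0.47). The 162 steps of its class, computed alike, have a median of 52% for how far the two forming and breaking bonds have come at the saddle point, and eight of ten lie between 48% and 54%; here it is 53% on the mean: this step lies at the upper edge of that span, within a point of its end. Cut in two at their median reaction energy, +4.6 kcal/mol, these steps part so: the less uphill half has its saddle points at a median of 50%, the other half at 53%: 3 points apart, the less uphill half the less far along, but step by step the tie is weak (a correlation of +0.47 between reaction energy and progress; under +0.50): in this class the two halves do not part clearly; this step is of the less uphill half. Taken class by class, 167 classes computed alike: the classes' saddle points lie at a median of 26% in the third with the most downhill median reaction energies (-107.9 kcal/mol to -35.0 kcal/mol), 39% in the middle third, 51% in the third at the uphill end (-7.8 kcal/mol to +38.4 kcal/mol); this step's class, at +4.6 kcal/mol, belongs to the last third; for related steps textbooks know this direction, the more downhill the earlier the saddle point, as the Hammond postulate. In this step's class the bonds have come within 4 points of the class's median in eight of ten or more of the steps: so much to allow for on a next step of the class.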